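Start with what you can see in the drawing: `CC[N+:8](=[CH2:6])[O-:1]` and `FC(F)[C:4]#[CH:2]`. In the one molecule, C6 is a methylene end, double-bonded to N8. N8 carries the positive charge and the ethyl group, and O1 sits on N8 with the negative charge. In the other molecule, C2 is the terminal carbon of the triple bond and bears one hydrogen, while its neighbour C4 bears the difluoromethyl group. C6 and O1 are therefore the two ends that must reach the triple bond, and you have two ways to pair them.

What are those two ways? Let C4 go to oxygen and you have the substituted carbon at oxygen path: `CC[N+:8](=[CH2:6])[O-:1].FC(F)[C:4]#[CH:2]>>CC[N:8]1[CH2:6][CH:2]=[C:4](C(F)F)[O:1]1`. There C6-C2 and O1-C4 form. Let C4 go to the methylene end and you have the substituted carbon at carbon path: `CC[N+:8](=[CH2:6])[O-:1].FC(F)[C:4]#[CH:2]>>CC[N:8]1[CH2:6][C:4](C(F)F)=[CH:2][O:1]1`. There C6-C4 and O1-C2 form. On both paths C6-N8 drops to a single bond and C2-C4 drops to a double bond. Each product holds a ring of five atoms.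

Which path would you pick from the drawing alone? The forecaster reasoned that the oxygen end would leave the difluoromethyl group unencumbered, away from the ethyl-bearing nitrogen. It reasoned that oxygen would be the more nucleophilic end. It argued that positive character would be stabilized better at C4 than at C2, which is probably mistaken, as the electron-withdrawing difluoromethyl group should destabilize it at C4. It judged that the inductive push of the difluoromethyl group toward oxygen at C2 would be outweighed. The forecaster expected that the substituted carbon at oxygen path would have the lower barrier.

Now the barriers. Barriers are counted from the separated molecules; unless something else is named they are given in electronic energy, in the gas phase, at ωB97M-V/def2-TZVP//B3LYP-D3(BJ)/def2-SVP. The blind forecast that the substituted carbon at oxygen path would have the lower barrier does not hold: the barrier in electronic energy above the separated molecules at ωB97M-V/def2-TZVP//B3LYP-D3(BJ)/def2-SVP in the gas phase on the substituted carbon at carbon path, 9.1 kcal/mol, and that on the substituted carbon at oxygen path, 8.7 kcal/mol, are about the same.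

How wide is the gap? The barrier in electronic energy above the separated molecules at ωB97M-V/def2-TZVP//B3LYP-D3(BJ)/def2-SVP in the gas phase of the substituted carbon at oxygen path and that of the substituted carbon at carbon path lie 0.4 kcal/mol apart, which counts as about the same. And the verdict on the fork? The substituted carbon at oxygen path and the substituted carbon at carbon path lie too close to name a winner.

You can now look inside the two transition states, where the reacting atoms form a ring of five atoms on each path. One optimised saddle point has 2.17 Å for C6-C2 and 2.12 Å for O1-C4 at the transition state of the substituted carbon at oxygen path. Its rival has 2.23 Å for C6-C4 and 2.06 Å for O1-C2 at the transition state of the substituted carbon at carbon path.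

Lengths give you one measure of progress, and there is a second one to add. The bond orders are of Wiberg's kind, in the IAO basis, at B3LYP-D3(BJ)/def2-SVP. How far have the new bonds come? The mean share of their change in bond order that the two forming bonds have made at the transition state of the substituted carbon at carbon path, 31%, and that at the transition state of the substituted carbon at oxygen path, 31%, are about the same. Where does that place the saddle points on the way to the products? The transition state is early in both paths.

What about the balance between the two new bonds? The synchronicity at the transition state of the substituted carbon at oxygen path, 0.88, is smaller than that at the transition state of the substituted carbon at carbon path, 0.99. Take the substituted carbon at carbon path on its own, and at the transition state of the substituted carbon at carbon path, C6-C4 and O1-C2 are about equally far along.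

And what of the two products? The reaction energy in electronic energy between the separate, relaxed molecules of the two sides at ωB97M-V/def2-TZVP//B3LYP-D3(BJ)/def2-SVP in the gas phase on the substituted carbon at carbon path, -55.8 kcal/mol, is lower than that on the substituted carbon at oxygen path, -53.5 kcal/mol.

Finally, go back to the barriers once more. The barrier in electronic energy above the separated molecules at B3LYP-D3(BJ)/def2-SVP in the gas phase on the substituted carbon at carbon path, 3.5 kcal/mol, and that on the substituted carbon at oxygen path, 3.1 kcal/mol, are about the same.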